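`[CH:6]#[N+:9][O-:4].CC(=O)O[CH:7]=[C:3](C)C`

Notes to self on the ring where the bonds change: at the saddle point the reacting atoms C6, N9, O4, C3 and C7 form a ring of five atoms. The two partners are `[CH:6]#[N+:9][O-:4]` and `CC(=O)O[CH:7]=[C:3](C)C`. In the small one, C6 carries a hydrogen and is drawn with a triple bond to N9; N9 has the formal positive charge and O4 the formal negative charge. In the alkene, C7 bears the acetoxy group and C3 bears two methyl groups.

The product is `CC(=O)O[C@H:7]1[CH:6]=[N:9][O:4][C:3]1(C)C`. Two bonds form: C6-C7 is a new bond, and O4-C3 is a new bond. C7-C3 drops to a single bond. C6-N9 is drawn as a double bond in the product. The acetoxy group stays where it was, on C7, and the two methyl groups end up next to the ring oxygen, on C3.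

The saddle point and the minima on both sides were optimised at B3LYP-D3(BJ)/def2-SVP in the gas phase. Every other level in these notes is a single point on those structures.

Questions to keep open while reading on. How high is the barrier at the level that gave the geometries? What do the two other levels give for it? Which way does each one shift the value, and by how much? What does each level say for the reaction energy?

Convention for everything below: energies are given in electronic energy at B3LYP-D3(BJ)/def2-SVP in the gas phase, unless something else is named, and a barrier is counted from the separated molecules.

Barriers. Keeping the structures of the saddle point and of the minima on both sides as B3LYP-D3(BJ)/def2-SVP gave them, the barrier in electronic energy above the separated molecules in the gas phase is 10.7 kcal/mol at B3LYP-D3(BJ)/def2-SVP, 15.4 kcal/mol at B3LYP/6-31G(d) and 8.8 kcal/mol at B3LYP-D3(BJ)/6-31G(d).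

Reaction energies, same order of levels. At the geometry's own level the computed value is a reaction energy in electronic energy between the separate, relaxed molecules of the two sides at B3LYP-D3(BJ)/def2-SVP in the gas phase that comes to -43.3 kcal/mol. Next comes a reaction energy in electronic energy between the separate, relaxed molecules of the two sides at B3LYP/6-31G(d)//B3LYP-D3(BJ)/def2-SVP in the gas phase that comes to -41.7 kcal/mol. The third entry is a reaction energy in electronic energy between the separate, relaxed molecules of the two sides at B3LYP-D3(BJ)/6-31G(d)//B3LYP-D3(BJ)/def2-SVP in the gas phase that comes to -48.4 kcal/mol.

Now the shifts of the barrier against the geometry's own level. Set against B3LYP-D3(BJ)/def2-SVP, B3LYP/6-31G(d)//B3LYP-D3(BJ)/def2-SVP raises the barrier, counted from the separated molecules, by 4.7 kcal/mol, both in electronic energy in the gas phase. Set against B3LYP-D3(BJ)/def2-SVP, B3LYP-D3(BJ)/6-31G(d)//B3LYP-D3(BJ)/def2-SVP lowers the barrier, counted from the separated molecules, by 1.9 kcal/mol, both in electronic energy in the gas phase.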